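I start with the bonds in `[H]/N=[C:6](\[C:8](N)=N/[H])[CH2:4][CH:9]=O>>N=[C:6]=[CH2:4].[H]/N=[C:8](/N)[CH:9]=O`. C8-C9 forms. C4-C9 breaks, and C8-C6 breaks. C4-C6 rises to a double bond. That makes one bond made and two broken, and one molecule becomes two.

Now I read the atoms. C9 is the aldehyde carbon, joined to the methylene carbon C4. C8 carries an amino group and an imine nitrogen. C6 carries the other imine nitrogen and stands between C4 and C8. So the aldehyde group leaves C4 and ends up on C8, while C6 parts from C8. One product keeps C4 and C6, with the nitrogen on C6. The other product keeps C8 and C9, with the amino group, the imine nitrogen and the aldehyde oxygen.

I commit to that. At the saddle point the reacting atoms form a ring of four atoms: C4, C6, C8 and C9. The saddle point and the minima on both sides were optimised at B3LYP-D3(BJ)/def2-SVP, in gas phase. Every other level here is a single point on those geometries.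

Two things stay open. How high is the barrier at each level? What does the reaction energy come to at each level?

I fix my convention now: what follows is electronic energy at B3LYP-D3(BJ)/def2-SVP in the gas phase wherever nothing else is named, with each barrier counted from the minimum at the reactant end of the path.

I begin with the geometry's own level. The calculation gives a barrier in electronic energy above the minimum at the reactant end of the path at B3LYP-D3(BJ)/def2-SVP in the gas phase that comes to 77.7 kcal/mol. For the product side I note a reaction energy in electronic energy between the minima at the two ends of the path at B3LYP-D3(BJ)/def2-SVP in the gas phase that comes to 21.7 kcal/mol.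

Next I take the dispersion term away and keep the same basis set. On these geometries I find a barrier in electronic energy above the minimum at the reactant end of the path at B3LYP/def2-SVP//B3LYP-D3(BJ)/def2-SVP in the gas phase that comes to 78.3 kcal/mol. For the product side I write down a reaction energy in electronic energy between the minima at the two ends of the path at B3LYP/def2-SVP//B3LYP-D3(BJ)/def2-SVP in the gas phase that comes to 21.2 kcal/mol. At B3LYP-D3(BJ)/def2-SVP, in electronic energy, the D3(BJ) dispersion term moves the barrier, counted from the minimum at the reactant end of the path, by 0.6 kcal/mol, which counts as about the same.

Now I change functional and basis set in one move. What comes out? This single point yields a barrier in electronic energy above the minimum at the reactant end of the path at M06-2X/def2-TZVP//B3LYP-D3(BJ)/def2-SVP in the gas phase that comes to 78.2 kcal/mol. On the product side it gives a reaction energy in electronic energy between the minima at the two ends of the path at M06-2X/def2-TZVP//B3LYP-D3(BJ)/def2-SVP in the gas phase that comes to 22.5 kcal/mol. In electronic energy in the gas phase, the change from B3LYP-D3(BJ)/def2-SVP to M06-2X/def2-TZVP//B3LYP-D3(BJ)/def2-SVP moves the barrier, counted from the minimum at the reactant end of the path, by 0.4 kcal/mol, which counts as about the same.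

One more single point remains, with the same basis set and another functional. Here I get a barrier in electronic energy above the minimum at the reactant end of the path at ωB97M-V/def2-TZVP//B3LYP-D3(BJ)/def2-SVP in the gas phase that comes to 79.9 kcal/mol. The product side comes out as a reaction energy in electronic energy between the minima at the two ends of the path at ωB97M-V/def2-TZVP//B3LYP-D3(BJ)/def2-SVP in the gas phase that comes to 24.1 kcal/mol. In electronic energy in the gas phase, the change from B3LYP-D3(BJ)/def2-SVP to ωB97M-V/def2-TZVP//B3LYP-D3(BJ)/def2-SVP raises the barrier, counted from the minimum at the reactant end of the path, by 2.1 kcal/mol.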